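Note for later, groups before anything else, straight from the drawing: `C[C:7](C)=[C:6]=O.CO[C:8]#[C:4]C>>CO[C:8]1=[C:4](C)[C:7](C)(C)[C:6]1=O`. C7 carries two methyl groups and C6 a doubly bonded oxygen; on the other partner, C8 carries a methoxy group and C4 a methyl group. The step drawn here, read from left to right, is a [2+2] cycloaddition of a ketene with an alkyne to a cyclobutenone.

On the left stand two molecules. The ketene `C[C:7](C)=[C:6]=O` has a double bond C7-C6, and C6 is the central carbon of its chain of three atoms, with the oxygen at the end. The alkyne `C[C:4]#[C:8]OC` has a triple bond C8-C4, and each end of that bond has its own substituent. On the right stands one molecule, the cyclobutenone `COC1=C(C)C(C)(C)C1=O`, whose ring is four-membered, all carbon, and holds a carbonyl group.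

Two bonds are new on the product side, each joining a ketene carbon to an alkyne carbon. C7-C4 forms, and it links the carbon with the two methyl groups to the methyl-bearing alkyne carbon. C6-C8 forms, and it links the carbonyl carbon to the methoxy-bearing carbon. C7-C6 drops to a single bond. C8-C4, triple in the alkyne, is the double bond of the ring. No pair of atoms loses its bond altogether.

All energies are electronic energies in the gas phase; each reaction energy is taken between the separate, relaxed molecules of the two sides; the geometries come from B3LYP-D3(BJ)/def2-SVP and stay the same at both levels. At B3LYP-D3(BJ)/def2-SVP this step's reaction energy is -56.7 kcal/mol; at ωB97M-V/def2-TZVP it is -55.7 kcal/mol; that is a shift of +1.0 kcal/mol. In this class, with 76 steps counted, the median shift is +2.2 kcal/mol, with eight of ten between +0.3 kcal/mol and +3.5 kcal/mol; among those counted, this step lies inside that span. As to a further step of the class, the class's rule gives that step's reaction energy at ωB97M-V/def2-TZVP as the one at B3LYP-D3(BJ)/def2-SVP plus 2.2 kcal/mol; 1.9 kcal/mol is the margin, that span's farthest reach from its median; the margin is on the shift between the two levels alone, not on how accurate either level is. Applied to this step, the rule turns -56.7 kcal/mol into -54.5 kcal/mol (plus 2.2 kcal/mol), against -55.7 kcal/mol at ωB97M-V/def2-TZVP, a gap of 1.2 kcal/mol, inside the margin.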